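Groups next to the metal first, and here is the step that holds them: `[RhH:5]<-1(<-[C-]#[O+])(<-[C-:1]#[O+])(<-[CH:3](=[CH2:4]1)CS/C=C(/C)n1c(C(=O)c2ccc(Br)cc2)noc1=O)<-[P](C)(C)C>>[Rh:5](<-[C-]#[O+])(<-[P](C)(C)C)(<-[C-:1]#[O+])[C@@H:3](CS/C=C(/C)n1c(=O)onc1C(c1ccc(cc1)Br)=O)[CH3:4]` The ligands of Rh5 at the start include trimethylphosphine and two carbon monoxide ligands. Also on Rh5 sit the hydride H5 and the alkene C3-C4, held side-on, with a methylene on C3 leading out to a sulfur, then a vinyl unit bearing a methyl group and a heterocycle, and that ring carries a bromophenyl ketone. In kind, the step is an insertion of an alkene into a rhodium-hydrogen bond that gives the branched alkyl. As drawn, C4-H5 forms, and Rh5-H5 and Rh5-C4 break. The alkene starts turned across the bond from Rh5 to H5 and must line up on the way. The origin of the energies and structures is OrbMol v2, a neural network potential.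

The forecaster had the structures, the kind of step and a remark on the starting form, and no number. It read the start as a rhodium hydride with H5 axial and the alkene lying in the equatorial plane, and thought the alkene had to turn about its axis to bring C4 next to H5, giving up part of the back-donation from metal to alkene; that loss, it reasoned, carried much of the barrier. It judged that the carbonyls left the metal fairly electron-poor, which loosened the alkene and made turning easier, and that hydride migration on rhodium was normally easy, so it settled on a moderate barrier. It allowed some crowding from the sulfur-bearing methylene with the metal on C3, and gave the remote heterocycle and bromoaryl ketone little direct say. For the product it pictured a secondary alkyl with an open site, perhaps helped by an agostic contact or the nearby sulfur, and thought branching and lower coordination limited the gain to a mild exothermicity. It placed the saddle point fairly early and strongly three-centred, with Rh5-H5 stretched only a little and C4-H5 still long.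

Now the calculation. OrbMol v2 approximates ωB97M-V/def2-TZVPD; a small network trained at that level on like steps corrected the electronic energies. Energies first, then geometry. Barriers count from the first minimum, in gas-phase electronic energy. The step takes a climb of 16.6 kcal/mol to the saddle point. A single starting conformer underlies the barrier. The guess for the barrier, 12.0 kcal/mol, proved 4.6 kcal/mol too low. The end lies 5.2 kcal/mol below the start. The profile also gives 21.8 kcal/mol for the reverse step. On the end minus the start the forecaster offered -4.0 kcal/mol, which is 1.2 kcal/mol too high.

On to the migrating hydrogen. C4-H5 passes from 1.60 Å at the saddle to 1.09 Å in the product form. For C4-H5 in the transition structure the guess came to 1.72 Å, 0.12 Å too long. Rh5-H5 passes from 1.57 Å in the reactant form to 1.62 Å in the transition state. The guess for Rh5-H5 at the saddle point, 1.65 Å, turned out 0.03 Å too long. Next, the atoms around it. At the saddle point Rh5-C4 measures 2.27 Å. Rh5-C3 stands at 2.16 Å in the transition state. The angle C3-Rh5-H5 is 78° in the transition structure, and the angle Rh5-H5-C4 measures 89° at the saddle point. C3-C4 is 1.40 Å in the reactant form, 1.42 Å in the transition structure and 1.53 Å in the product form. In the reactant form Rh5-C1 is 1.93 Å, at the transition state 1.90 Å.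

Last, scope notes for my own file. Forms with the ligands rearranged were not computed. Electronic energies include no zero-point energy, and a hydrogen moves in this step.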